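Let us look at what sits on the reacting atoms in `[O-:1]/[S+:4]=[CH:2]/c1ccc(Cl)cc1`: C2 carries the chlorophenyl ring and a double bond to S4, and S4 carries O1. The partner `[CH:9]#[C:5]C(F)(F)F` is a terminal alkyne: C9 carries only its hydrogen, and C5 carries the trifluoromethyl group. In the second member, `[CH:9]#[C:5]C1CC1`, the cyclopropyl group takes that place on C5, and nothing else differs. We write the whole step as `Clc1ccc(/[CH:2]=[S+:4]/[O-:1])cc1.FC(F)(F)[C:5]#[CH:9]>>FC(F)(F)[C:5]1=[CH:9][O:1][S:4][C@@H:2]1c1ccc(Cl)cc1`. C2-C5 forms and O1-C9 forms, and the five atoms C2, S4, O1, C9 and C5 close a ring. The one change we have made therefore stands directly on an atom that gains a bond.

From these structures the forecaster reasoned that the sulfine would react through a filled orbital at its carbon and oxygen ends. Such a partner should pair best with an alkyne whose empty orbital is low. The trifluoromethyl group was thought to lower that orbital through induction. The cyclopropyl group would do little for the empty orbital, and the match should be poorer. The forecaster expected the trifluoromethyl member to have the lower barrier, and it guessed at the size of the gap as well.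

Energies now come from the calculation, and energies are given in electronic energy at ωB97M-V/def2-TZVP//B3LYP-D3(BJ)/def2-SVP in the gas phase, unless something else is named, and a barrier is counted from the separated molecules. On the order of the two barriers, the blind forecast that the trifluoromethyl member would have the lower barrier holds: the barrier in electronic energy above the separated molecules at ωB97M-V/def2-TZVP//B3LYP-D3(BJ)/def2-SVP in the gas phase for the cyclopropyl member, 20.0 kcal/mol, is higher than that for the trifluoromethyl member, 14.4 kcal/mol. The blind forecast of 3.0 kcal/mol for the gap by which the trifluoromethyl member would lie below the other, both barriers taken in electronic energy above the separated molecules at ωB97M-V/def2-TZVP//B3LYP-D3(BJ)/def2-SVP in the gas phase, came out 2.6 kcal/mol too small. Stated from one member to the other, the barrier in electronic energy above the separated molecules at ωB97M-V/def2-TZVP//B3LYP-D3(BJ)/def2-SVP in the gas phase of the cyclopropyl member lies 5.6 kcal/mol above that of the trifluoromethyl member.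

We look now at each transition state, and charges are IAO charges and bond orders are Wiberg bond orders in the IAO basis, at B3LYP-D3(BJ)/def2-SVP. The transition state is early in both members. The varied group stands on C5. We ask about C2-C5 and then about O1-C9. On these two new bonds, at the transition state of the trifluoromethyl member, O1-C9 and C2-C5 are about equally far along, and C2-C5 and O1-C9 are about equally far along at the transition state of the cyclopropyl member. The two members are about the same in the mean share of their change in bond order that the two forming bonds have made, the charge on C2 and the charge on O1, all at the transition state. How evenly do the bonds change across the step as a whole? The synchronicity at the transition state of the trifluoromethyl member, 0.93, is smaller than that at the transition state of the cyclopropyl member, 0.99.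

Where does each member end up? The reaction energy in electronic energy between the separate, relaxed molecules of the two sides at ωB97M-V/def2-TZVP//B3LYP-D3(BJ)/def2-SVP in the gas phase for the cyclopropyl member, -51.6 kcal/mol, is higher than that for the trifluoromethyl member, -59.5 kcal/mol. Another pair of barriers goes on the board: the barrier in electronic energy above the separated molecules at B3LYP-D3(BJ)/def2-SVP in the gas phase for the trifluoromethyl member, 4.4 kcal/mol, is lower than that for the cyclopropyl member, 10.1 kcal/mol.

That leaves the two alkyne carbons themselves. At the carbon bearing the varied group, the charge on C5 at the transition state of the trifluoromethyl member, -0.17 e, is more negative than that at the transition state of the cyclopropyl member, -0.07 e. At the terminal carbon, the charge on C9 at the transition state of the trifluoromethyl member, -0.06 e, is more positive than that at the transition state of the cyclopropyl member, -0.13 e.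

Does the charge on C9 at the transition state go along with the barrier in this pair?

In this pair the lower barrier in electronic energy above the separated molecules at ωB97M-V/def2-TZVP//B3LYP-D3(BJ)/def2-SVP in the gas phase goes with the less negative charge on C9 at the transition state.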